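`[H]/N=[C:2](\[O:9]N)[NH:6][CH2:7]C`

Take the bonds C7-O9, C7-N6 and C2-O9 and the link N6-C2 in `[H]/N=[C:2](\[O:9]N)[NH:6][CH2:7]C>>C[CH2:7][O:9]N.N=[C:2]=[NH:6]`: which of them have to be made, and which broken? This step is classed by the bonds that change in it: a carbon-oxygen bond forms, a carbon-nitrogen bond breaks, a carbon-oxygen bond breaks and a carbon-nitrogen single bond becomes a double bond; the other members are steps that start from one molecule, taken from two public data sets and computed anew, that share this pattern. The sorting looks at the changing bonds and at which of them share an atom, at nothing beyond in the molecule; the members hold up to 10 non-hydrogen atoms.

Now look at what you have in front of you. The reactant is a single open-chain molecule, and its centre is C2. What does C2 carry? It has three neighbours: a terminal imine nitrogen, double-bonded to C2 and bearing one hydrogen; then N6; then O9. What sits on those two? N6 bears one hydrogen and an ethyl group, attached through its methylene carbon C7, and O9 bears an amino group on its other side. Which new partner does C7 get? It gets O9: the C7-O9 bond forms, and C7-N6 breaks, which takes the ethyl group off N6. At C2, the C2-O9 bond breaks, and N6-C2 rises to a double bond. What shape do the reacting atoms take at the saddle point? C2, N6, C7 and O9 form a ring of four atoms. Where does that leave you? You have two molecules. O9 now bears the ethyl group beside its amino group, in ethoxyamine, and C2 stands between two double bonds to nitrogen, in the parent carbodiimide.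

In this class one molecule passes through the saddle point; level, geometries and harmonic frequencies: B3LYP-D3(BJ)/def2-SVP; an ideal gas, 298.15 K, 1 atm; barriers count from the minimum at the reactant end of the path. The Gibbs free energy of activation is the electronic barrier plus the changes in zero-point energy and thermal enthalpy, plus the entropy term, which is minus the temperature times the change in entropy. This step has an electronic barrier of 85.3 kcal/mol; in free energy it stands at 81.7 kcal/mol: a correction of -3.6 kcal/mol. -0.2 kcal/mol is the entropy term by itself: translation and nearly all rotation of the single molecule carry through to the saddle point unchanged. Over 134 counted steps of the class: a median correction of -2.9 kcal/mol, -4.4 kcal/mol to -1.5 kcal/mol for four in five; this step's correction lies inside that range. The rule to carry over: electronic barrier less 2.9 kcal/mol gives the barrier in free energy, within 1.5 kcal/mol for at least four in five counted steps. Here: 82.4 kcal/mol with the median correction, 81.7 kcal/mol by the calculation: 0.7 kcal/mol apart, inside the margin.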